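`COc1ccccc1[SiH2:5][CH2:8]/[CH:9]=[CH:4]/C`

Start with the drawing. Si5 carries two hydrogens, a benzene ring and the methylene carbon C8, and that ring has a methoxy group on the carbon next to the one bonded to Si5. C8 is joined to C9, and C9 is the inner carbon of a double bond to C4, drawn trans. C4 bears one hydrogen and a methyl group; C9 bears one hydrogen. The whole step as drawn: `COc1ccccc1[SiH2:5][CH2:8]/[CH:9]=[CH:4]/C>>COc1ccccc1[SiH2:5][C@@H:4](C)[CH:9]=[CH2:8]`. The step drawn here, read from left to right, is a 1,3-silyl shift of an allylsilane.

One molecule goes in and one comes out, and the two are isomers. The three carbons C8, C9 and C4 form the allyl chain, with silicon on its C8 end and the methyl group on its C4 end. Four bonds change along that chain. The new bond is Si5-C4, and Si5-C8 breaks. C8-C9 rises to a double bond, and C9-C4 drops to a single bond. No hydrogen changes its atom: C8 keeps two, and C9 and C4 keep one each. The two hydrogens on Si5, the bond from Si5 to the benzene ring and the methoxy group appear unchanged on both sides, and the methyl group stays on C4. The reactant has no stereocentre. In the product, C4 bears Si5, C9, one hydrogen and the methyl group, four different substituents, and the drawing gives this new stereocentre one defined configuration. C8 is now a terminal methylene carbon, double-bonded to C9.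

Gas phase, electronic energies, barriers from the reactant at its lowest located minimum; the geometries come from B3LYP-D3(BJ)/def2-SVP. From B3LYP-D3(BJ)/def2-SVP to B3LYP-D3(BJ)/def2-TZVP this step's barrier goes from 52.7 kcal/mol to 51.1 kcal/mol: by -1.6 kcal/mol. That move has a median of -1.3 kcal/mol in its class (34 steps computed alike) and runs from -1.6 kcal/mol to -1.1 kcal/mol in eight of ten: this step lies at the lower edge of that span. For a next step of this class computed alike: add the class's median to the barrier at B3LYP-D3(BJ)/def2-SVP and allow for 0.3 kcal/mol: so near the sum came to the barrier at B3LYP-D3(BJ)/def2-TZVP in eight of ten or more of these steps. For this step too the sum came within the allowance: 51.4 kcal/mol, 0.3 kcal/mol from its barrier at B3LYP-D3(BJ)/def2-TZVP.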